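`C[C@@H:7]1[CH:5]=[C:3](c2ccc(Br)cc2)[CH2:1][C:2]1=[O:4]`

A methyl group sits on C7 and a para-bromophenyl group on C3 in the reaction as drawn: `C[C@@H:7]1[CH:5]=[C:3](c2ccc(Br)cc2)[CH2:1][C:2]1=[O:4]>>C/[CH:7]=[CH:5]/[C:3](c1ccc(Br)cc1)=[CH2:1].[C-:2]#[O+:4]`. As drawn, from left to right, this step is a cheletropic loss of carbon monoxide from a cyclic ketone to a diene. The ketone `C[C@@H:7]1[CH:5]=[C:3](c2ccc(Br)cc2)[CH2:1][C:2]1=[O:4]` is a five-membered ring of carbon atoms with one carbon-carbon double bond in it. Its carbonyl carbon C2 is bonded to O4 and has two ring neighbours: C1, a methylene group, and C7, a stereocentre that carries the methyl group and one hydrogen. C1 is attached to C3, and C3 is doubly bonded to C5, which bears one hydrogen and is bonded to C7. The product side holds two molecules: the open-chain diene `[CH2:1]=[C:3](/[CH:5]=[CH:7]/C)c1ccc(Br)cc1` and carbon monoxide `[C-:2]#[O+:4]`. Two bonds break, C7-C2 and C1-C2. C7-C5 rises to a double bond, C3-C1 rises to a double bond, and C5-C3 drops to a single bond. In the diene, C1 is a terminal methylene group, and the methyl group on C7 and the atom C3 are drawn trans across C7-C5. C2-O4 rises to a triple bond, drawn with a formal negative charge on C2 and a formal positive charge on O4. A reaction energy is the difference between the separate, relaxed molecules of the two sides; both levels are run on one set of geometries, from B3LYP-D3(BJ)/def2-SVP; the energies are electronic, in the gas phase. The reaction energy of this step is 30.2 kcal/mol at B3LYP-D3(BJ)/def2-SVP, 23.4 kcal/mol at B3LYP-D3(BJ)/def2-TZVP; that is a shift of -6.8 kcal/mol. Within the class, over 454 counted steps, the shift has its median at -6.3 kcal/mol; -6.9 kcal/mol to -5.6 kcal/mol holds eight of ten; among those counted, this step lies inside that span. For a further step of this class, take 6.3 kcal/mol off its reaction energy at B3LYP-D3(BJ)/def2-SVP to estimate the one at B3LYP-D3(BJ)/def2-TZVP, usually to within 0.7 kcal/mol, as far as that span reaches from the median; what the margin covers is the shift's spread among the counted steps, not the error of either level. Worked on this step, 30.2 kcal/mol less 6.3 kcal/mol makes 23.9 kcal/mol; at B3LYP-D3(BJ)/def2-TZVP the calculation gives 23.4 kcal/mol, a gap of 0.5 kcal/mol, inside the margin.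

How often such an estimate holds was counted on some computed cases of the class; for further cases it may hold less often.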